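Two bonds have to be made in `C/[N+:2]([O-:7])=[CH:5]/C1CC1.CS(=O)(=O)[C:4]#[N:1]>>CS(=O)(=O)[C:4]1=[N:1][C@H:5](C2CC2)[N:2](C)[O:7]1`: C5-N1 and O7-C4 form, each joining an atom of one molecule to an atom of the other, and in the same step the double bond C5-N2 drops to a single bond and the triple bond N1-C4 drops to a double bond. The molecule that supplies C5 and O7 is a nitrone, whose reacting unit is the three-atom chain O7, N2, C5. N2 carries the formal positive charge and a methyl group, and O7 carries the formal negative charge. C5 bears one hydrogen and a cyclopropyl group, attached through one carbon of its three-membered ring. The other molecule is methanesulfonyl cyanide: its cyano group consists of C4 and the terminal atom N1, and C4 is attached to the sulfur of a methylsulfonyl group. The product contains a new ring of five atoms, running O7, N2, C5, N1, C4. N2 and O7 are neutral in it, and C5 is a stereocentre.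

The numbers of 32 reactions of our own computing, each, as drawn, a 1,3-dipolar cycloaddition of a nitrone to a nitrile, stand together on a card (a summary in numbers, counted over reactions of one class) of this reaction's class; without exception they pair a nitrone with a cyanoformate ester, a carbamoyl cyanide, a sulfonyl cyanide or an N,N-disubstituted cyanamide. All energies here are electronic, at ωB97M-V/def2-TZVP//B3LYP-D3(BJ)/def2-SVP in the gas phase, and a barrier is measured from the separated molecules. The card's median barrier is 7.8 kcal/mol, and eight of ten of its barriers lie between 3.2 kcal/mol and 12.9 kcal/mol. The card's test on itself: each member is left out in turn and given the median of the others; the mean absolute error is 3.6 kcal/mol, and 19% of the estimates lie within two kcal/mol. The other members' median gives this reaction 8.3 kcal/mol. The barrier that the calculation finds for this reaction is 3.1 kcal/mol. That lies at the lower edge of the span of the card's middle eight tenths, within 0.1 kcal/mol of that end. By 5.2 kcal/mol the estimate is too high: a miss larger than the card's mean error, 3.6 kcal/mol. At the saddle point, eight of ten of the card's reactions show C5-N1 at 1.98 Å to 2.14 Å; estimate 2.06 Å, calculation 2.15 Å; eight of ten of the card's reactions show O7-C4 at 1.76 Å to 1.98 Å; estimate 1.83 Å, calculation 1.76 Å.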